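Two bonds have to be made in `FC(F)(F)c1ccc(-[c:8]2[n:11][n:1][cH:2][n:6][n:9]2)cc1.CO[C:3]#[CH:7]>>CO[C:3]1=[CH:7][C@@H:2]2[N:1]=[N:11][C@@:8]1(c1ccc(C(F)(F)F)cc1)[N:9]=[N:6]2`: C8-C3 and C2-C7 form, and none of the drawn bonds breaks. As drawn, from left to right, this step is a Diels-Alder reaction of an azine with an alkyne. The azine is a tetrazine, a six-membered ring whose atoms run C8, N11, N1, C2, N6, N9, with the two carbon atoms opposite one another and a nitrogen pair on each side between them. C8 bears a phenyl ring, and that phenyl ring carries a trifluoromethyl group para to its link with C8. C2 bears a hydrogen. The alkyne is a terminal one: C3 bears a methoxy group through its oxygen, and C7 bears a hydrogen. This orientation places the aryl-bearing C8 on the methoxy-bearing C3, and the two hydrogen-bearing carbons, C2 and C7, on each other. Within the azine ring, C8-N9, C8-N11, N1-C2 and N6-C2 each drop to a single bond, while N9-N6 and N11-N1 each rise to a double bond. C3-C7, the triple bond of the alkyne, drops to a double bond. The product is bicyclic: C2 and C8 are its bridgeheads, and three bridges of two atoms each join them, namely C3 with C7, N1 with N11, and N6 with N9. C8 now bears the aryl group, C3, N9 and N11, and C2 bears its hydrogen, C7, N1 and N6. Harmonic frequencies, geometries and energies all come from B3LYP-D3(BJ)/def2-SVP; ideal gases, 1 atm each, 298.15 K; both barriers are heights above the separated molecules; throughout this class two molecules meet at the saddle point. A free energy of activation holds more than the electronic barrier: the changes in zero-point energy and thermal enthalpy, and the entropy change times minus the temperature. A correction of +14.4 kcal/mol leads from this step's barrier of 9.8 kcal/mol in electronic energy to 24.2 kcal/mol in free energy. By itself the entropy term is +14.1 kcal/mol: two molecules that moved freely are one unit at the saddle point, and that motion is now vibration. Four in five corrections among 182 counted steps of this class fall between +12.5 kcal/mol and +16.4 kcal/mol; the median is +14.5 kcal/mol; the step told here lies inside that range. A margin of 2.0 kcal/mol around the electronic barrier plus 14.5 kcal/mol took in at least four in five of these steps: keep it for a further step. Here: 9.8 kcal/mol plus 14.5 kcal/mol makes 24.3 kcal/mol, against 24.2 kcal/mol computed: 0.1 kcal/mol apart, inside the margin.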